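`[Pd+:1]<-1<-2(<-[CH:2](=[CH2:3]2)C(OC)=O)([c:5]2ccc(c(c2)Nc2nc(C3=CNN4C=CC=C[C@@H]43)ccn2)C)<-[P:4](C)(C)CC[P:6]1(C)C`

Across this step the chelate ring through P4 and P6 stays on Pd1, the methyl ester stays on C2, the methyl group and the anilino nitrogen stay on the aryl ring that holds C5, and the pyrimidine with its fused bicycle at the far end stays untouched. The step runs `[Pd+:1]<-1<-2(<-[CH:2](=[CH2:3]2)C(OC)=O)([c:5]2ccc(c(c2)Nc2nc(C3=CNN4C=CC=C[C@@H]43)ccn2)C)<-[P:4](C)(C)CC[P:6]1(C)C>>[Pd+:1]1<-2<-3(<-[P:6](C)(CC[P:4]3(C)C)C)<-[cH]3cc(c(Nc4nc(ccn4)C4=CNN5C=CC=C[C@@H]54)c[c:5]32[CH2:3][C@H:2]1C(OC)=O)C`.

What happens here is the shift of an aryl carbon from cationic palladium to a bound alkene. The ligands on Pd1 at the start include bis(dimethylphosphino)ethane. Beside it sit the aryl carbon C5 and the alkene C2-C3, with the methyl ester on C2. The energies and structures were computed with the neural network potential OrbMol v2. In the drawing C5-C3 forms while Pd1-C3 breaks and Pd1-C5 loosens. On Pd1, C5 lies opposite P4 at the start and C2 opposite P6 at the end, and no rearranged form was computed. At the start the alkene already lies in the plane of the other ligands, and the cost of turning it from an upright form is not counted. At the end the ring that moved is held side-on by Pd1, through C5 and a neighbouring carbon, drawn as two arrows.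

The forecaster had the drawing, the kind of step, the method and a note on the starting form, and no number. It took the metal for a cationic palladium under a strongly donating, small-bite chelate, found the start well set up for insertion, and settled on a moderate barrier. It reasoned that the charge and the acrylate ester favoured migration of the aryl group, and that the strong phosphine opposite C5 weakened the Pd1-C5 bond. Against this, it judged that the phosphine donors tempered the electrophilic character of the metal, and that the ester-bearing alkene held on to it well. It sent the electron-rich aryl to the electrophilic terminus C3, which left the metal on C2 beside the carbonyl, and it judged the anilino-pyrimidine and the methyl group too remote to add much strain. It weighed a new carbon-carbon sigma bond and a metal-alkyl bond against the lost metal-aryl and alkene pi bonds, let the arene recover some energy at the open site, and looked for a net release of energy. Its saddle point was an ordinary insertion geometry, with the aryl carbon still bonded to Pd1 while it bridged.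

How far has the aryl carbon travelled at the transition state? C5-C3 runs from 2.65 Å in the reactant form to 2.07 Å at the transition state and to 1.52 Å in the product form, and the guess for C5-C3 at the saddle point, 2.05 Å, lay 0.02 Å too short. Pd1-C5 is 2.06 Å in the reactant form and 2.13 Å at the saddle; the guess for Pd1-C5 at the transition state, 2.12 Å, came out 0.01 Å too short. In the reactant form Pd1-C3 is 2.33 Å, at the saddle point 2.30 Å, in the product form 2.71 Å. Pd1-C2 is 2.13 Å at the saddle and 2.09 Å in the product form, and at the transition state C2-C3 reads 1.42 Å; it is 1.36 Å in the reactant form and 1.53 Å in the product form. Pd1-P4 runs from 2.36 Å in the reactant form to 2.29 Å at the transition state and to 2.24 Å in the product form, while Pd1-P6 is 2.25 Å in the reactant form, 2.29 Å at the saddle and 2.35 Å in the product form.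

What does the climb cost? OrbMol v2 was fitted to ωB97M-V/def2-TZVPD, and a small network trained at this level on like steps corrected its electronic energies. The system is a cation with one charge, taken without a counterion. The measure is gas-phase electronic energy, from the starting form, except where stated. The step has a barrier of 6.1 kcal/mol in electronic energy. A single starting conformer lies behind the barrier. On the barrier in electronic energy the forecaster said 15.0 kcal/mol, which is 8.9 kcal/mol too high. Against it stands 27.8 kcal/mol in electronic energy for the reverse step. The second minimum sits 21.7 kcal/mol below the first in electronic energy, and for end minus start in electronic energy the guess stood at -13.0 kcal/mol, 8.7 kcal/mol too high. Thermal terms stem from the potential without the correction. The step also carries a free energy barrier of 6.9 kcal/mol at 298 K and one atmosphere (low modes after Grimme), and the free energy of the step at 298 K comes to -20.1 kcal/mol.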